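The reactant `CC(C)c1ccc[c:9](-[c:4]2[n:2][o:3][c:1](=O)[o:6]2)c1` has an aryl ring that carries an isopropyl group and, in the meta position, a five-membered ring. That ring is attached to the aryl carbon C9 through C4. C4 stands between N2 and O6, N2 is bonded to O3, and C1 stands between O3 and O6 and bears the exocyclic carbonyl oxygen. The step as drawn is `CC(C)c1ccc[c:9](-[c:4]2[n:2][o:3][c:1](=O)[o:6]2)c1>>CC(C)c1ccc[c:9]([N:2]=[C:4]=[O:6])c1.O=[C:1]=[O:3]`. As drawn, from left to right, this step is a loss of carbon dioxide from a dioxazolone to an isocyanate (the Lossen type). Reading across the arrow, C9-N2 forms, while C9-C4, N2-O3 and C1-O6 break. C4-O6 rises to a double bond in the isocyanate, and O3-C1 rises to a double bond in carbon dioxide.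

How high is the saddle point between these two ends? From which starting point is that height counted, how far does it move from one level of theory to another, and what does a continuum medium do to it? The conventions come first: the level is ωB97M-V/def2-TZVP//B3LYP-D3(BJ)/def2-SVP in the gas phase and the energies are given in electronic energy, unless something else is named; a barrier is counted from the reactant at its lowest located minimum. The step carries a barrier in electronic energy above the reactant at its lowest located minimum at ωB97M-V/def2-TZVP//B3LYP-D3(BJ)/def2-SVP in the gas phase that comes to 45.1 kcal/mol.

One molecule reacts here, so the starting point to ask about is the minimum at the reactant end of the path. The same saddle point shows a barrier in electronic energy above the minimum at the reactant end of the path at ωB97M-V/def2-TZVP//B3LYP-D3(BJ)/def2-SVP in the gas phase that comes to 45.0 kcal/mol.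

What happens when the geometries stay and the level changes? On the geometries optimised at B3LYP-D3(BJ)/def2-SVP, the saddle point's and those of the minima on both sides, the barrier in electronic energy above the reactant at its lowest located minimum in the gas phase comes to 42.2 kcal/mol at B3LYP-D3(BJ)/def2-SVP, 37.7 kcal/mol at B3LYP-D3(BJ)/def2-TZVP, 47.2 kcal/mol at M06-2X/6-311+G(d,p), 49.8 kcal/mol at M06-2X/def2-TZVP and 45.1 kcal/mol at ωB97M-V/def2-TZVP. The shifts can be taken in turn. Set against B3LYP-D3(BJ)/def2-SVP, B3LYP-D3(BJ)/def2-TZVP//B3LYP-D3(BJ)/def2-SVP lowers the barrier, counted from the reactant at its lowest located minimum, by 4.5 kcal/mol, both in electronic energy in the gas phase. Likewise, set against B3LYP-D3(BJ)/def2-SVP, M06-2X/6-311+G(d,p)//B3LYP-D3(BJ)/def2-SVP raises the barrier, counted from the reactant at its lowest located minimum, by 4.9 kcal/mol, both in electronic energy in the gas phase. In the same way, set against B3LYP-D3(BJ)/def2-SVP, M06-2X/def2-TZVP//B3LYP-D3(BJ)/def2-SVP raises the barrier, counted from the reactant at its lowest located minimum, by 7.6 kcal/mol, both in electronic energy in the gas phase.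

The continuum media remain. For the polar medium on this list of settings, going from the gas phase to the SMD (solvation model based on density) continuum model of acetonitrile at B3LYP-D3(BJ)/def2-SVP, in electronic energy, lowers the barrier, counted from the reactant at its lowest located minimum, by 1.2 kcal/mol. Toluene appears in two models: going from the gas phase to a conductor-like polarizable continuum model of toluene at B3LYP-D3(BJ)/def2-SVP, in electronic energy, moves the barrier, counted from the reactant at its lowest located minimum, by 0.5 kcal/mol, which counts as about the same, and going from the gas phase to the SMD (solvation model based on density) continuum model of toluene at B3LYP-D3(BJ)/def2-SVP, in electronic energy, moves the barrier, counted from the reactant at its lowest located minimum, by 0.5 kcal/mol, which counts as about the same.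

Where does the step lead? The path ends at the isocyanate and carbon dioxide. The step has a -40.4 kcal/mol reaction energy in electronic energy between the minima at the two ends of the path at ωB97M-V/def2-TZVP//B3LYP-D3(BJ)/def2-SVP in the gas phase. It also has a -45.4 kcal/mol reaction energy in electronic energy between the minima at the two ends of the path at B3LYP-D3(BJ)/def2-SVP in the gas phase.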